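Look first at what sits on the reacting atoms. In the dipole `[CH2:2]=[N+:3]1CCC(=O)[N-:5]1`, C2 is a methylene end on the positively charged ring nitrogen N3, and next to N3 lies the negatively charged ring nitrogen N5, which also carries the ring carbonyl. In the alkene `[CH2:4]=[CH:7]NC(C)=O`, C7 bears the acetamido group and C4 is a bare methylene end. You can now write the step: `O=C1CC[N+:3](=[CH2:2])[N-:5]1.CC(=O)N[CH:7]=[CH2:4]>>CC(=O)N[C@H:7]1[CH2:2][N:3]2CCC(=O)[N:5]2[CH2:4]1`. The step drawn here, read from left to right, is a 1,3-dipolar cycloaddition of an azomethine imine to an alkene. Read the changes off the drawing: C2-C7 forms and N5-C4 forms, while C2-N3 drops to a single bond and C7-C4 drops to a single bond.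

How high should the climb be? The forecaster reasoned that the acetamido nitrogen would donate into the alkene and raise its highest occupied orbital. That should lower the barrier against a simple alkene, though by less than a strongly electron-poor partner would. And the energy of reaction? The forecaster argued that losing the charge separation and gaining two strong sigma bonds would make the step strongly exothermic. The fused rings and the lost conjugation of that nitrogen with the alkene were expected to give part of this back.

Now to the calculation. For everything below, unless the sentence names something else, read every energy as electronic energy at ωB97M-V/def2-TZVP on geometries from B3LYP-D3(BJ)/def2-SVP in the gas phase and every barrier as measured from the separated molecules. The saddle point lies at a barrier that comes to 11.6 kcal/mol above the separated molecules, in electronic energy at ωB97M-V/def2-TZVP//B3LYP-D3(BJ)/def2-SVP in the gas phase. The blind forecast of 15.0 kcal/mol for the barrier in electronic energy above the separated molecules at ωB97M-V/def2-TZVP//B3LYP-D3(BJ)/def2-SVP in the gas phase proved 3.4 kcal/mol too high.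

Is that the only number you can quote? Zero-point energy is the vibrational energy a molecule keeps even in its lowest state. With it you reach a barrier that comes to 13.1 kcal/mol above the separated molecules, in electronic energy with zero-point energy at ωB97M-V/def2-TZVP//B3LYP-D3(BJ)/def2-SVP in the gas phase. Next comes a barrier that comes to 12.4 kcal/mol above the separated molecules, in enthalpy at ωB97M-V/def2-TZVP//B3LYP-D3(BJ)/def2-SVP in the gas phase. The harmonic treatment then gives a barrier that comes to 26.3 kcal/mol above the separated molecules, in free energy (harmonic, 1 atm) at ωB97M-V/def2-TZVP//B3LYP-D3(BJ)/def2-SVP in the gas phase. Treat the low modes after Grimme and you get a barrier that comes to 26.9 kcal/mol above the separated molecules, in free energy (low modes after Grimme, 1 atm) at ωB97M-V/def2-TZVP//B3LYP-D3(BJ)/def2-SVP in the gas phase. Now change the standard state, and the harmonic value becomes a barrier that comes to 24.5 kcal/mol above the separated molecules, in free energy (harmonic, 1 M) at ωB97M-V/def2-TZVP//B3LYP-D3(BJ)/def2-SVP in the gas phase. The low modes after Grimme give a barrier that comes to 25.0 kcal/mol above the separated molecules, in free energy (low modes after Grimme, 1 M) at ωB97M-V/def2-TZVP//B3LYP-D3(BJ)/def2-SVP in the gas phase.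

What about the level? Keep the structures and swap the method: the barrier in electronic energy above the separated molecules in the gas phase, always with the saddle point and the minima on both sides as optimised at B3LYP-D3(BJ)/def2-SVP, comes to 8.2 kcal/mol at B3LYP-D3(BJ)/def2-SVP, 7.3 kcal/mol at B3LYP-D3(BJ)/6-31G(d), 9.8 kcal/mol at M06-2X/6-311+G(d,p) and 11.6 kcal/mol at ωB97M-V/def2-TZVP. Take one shift: set against B3LYP-D3(BJ)/def2-SVP, B3LYP-D3(BJ)/6-31G(d)//B3LYP-D3(BJ)/def2-SVP moves the barrier, counted from the separated molecules, by 0.9 kcal/mol: the two values count as about the same; both barriers are in electronic energy in the gas phase. And another: set against B3LYP-D3(BJ)/def2-SVP, M06-2X/6-311+G(d,p)//B3LYP-D3(BJ)/def2-SVP raises the barrier, counted from the separated molecules, by 1.6 kcal/mol; both barriers are in electronic energy in the gas phase.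

Last comes the surrounding medium. For acetonitrile, at B3LYP-D3(BJ)/def2-SVP, in electronic energy, a conductor-like polarizable continuum model of acetonitrile in place of the gas phase raises the barrier, counted from the separated molecules, by 5.8 kcal/mol, and at B3LYP-D3(BJ)/def2-SVP, in electronic energy, the SMD (solvation model based on density) continuum model of acetonitrile in place of the gas phase raises the barrier, counted from the separated molecules, by 5.3 kcal/mol. For toluene, at B3LYP-D3(BJ)/def2-SVP, in electronic energy, a conductor-like polarizable continuum model of toluene in place of the gas phase raises the barrier, counted from the separated molecules, by 2.9 kcal/mol, and at B3LYP-D3(BJ)/def2-SVP, in electronic energy, the SMD (solvation model based on density) continuum model of toluene in place of the gas phase raises the barrier, counted from the separated molecules, by 2.4 kcal/mol.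

Where does the step lead? The path closes with a reaction energy of -27.1 kcal/mol between the minima at the two ends of the path, in electronic energy at ωB97M-V/def2-TZVP//B3LYP-D3(BJ)/def2-SVP in the gas phase. The same two minima show a reaction energy of -21.4 kcal/mol between the minima at the two ends of the path, in electronic energy at B3LYP-D3(BJ)/def2-SVP in the gas phase. The separate molecules give a reaction energy of -42.5 kcal/mol between the separate, relaxed molecules of the two sides, in electronic energy at ωB97M-V/def2-TZVP//B3LYP-D3(BJ)/def2-SVP in the gas phase. The blind forecast of -35.0 kcal/mol for the reaction energy in electronic energy between the separate, relaxed molecules of the two sides at ωB97M-V/def2-TZVP//B3LYP-D3(BJ)/def2-SVP in the gas phase proved 7.5 kcal/mol too high.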